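The problem is this step: `[H]/N=[C:9](\[O:4]N)[N:1](N)[CH3:5]>>N[O:4][CH3:5].N=[C:9]=[N:1]N`. How high is the barrier, and what is the reaction energy between the two sides? The convention for the answer is this: unless something else is named, an energy here is an electronic energy at B3LYP-D3/TZVP in the gas phase, and a barrier is counted from the reactant as the data set optimised it on its own. The saddle point and the energies, at B3LYP-D3/TZVP, come from the RGD1 data set, which assigned the saddle point to this reaction with a trained classifier and reports no path followed from it at a DFT level; ours, on the data set's geometries, are the bond orders and charges, at B3LYP-D3(BJ)/def2-SVP.

Which bonds change? In the reactant `[H]/N=[C:9](\[O:4]N)[N:1](N)[CH3:5]` the methyl carbon C5 is bonded to N1, and both N1 and O4 are bonded to C9. In the products the methyl group sits on oxygen in `N[O:4][CH3:5]`, and C9 carries two double bonds to nitrogen in `N=[C:9]=[N:1]N`. So C5-O4 forms, C5-N1 breaks and C9-O4 breaks. One molecule is drawn on the left and two on the right.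

What kind of transition state does that imply? The reacting atoms C5, N1, C9 and O4 make a ring of four atoms, with the methyl carbon placed between the nitrogen it gives up and the oxygen that takes it.

How high would one put the barrier from the structures alone? The forecaster reasoned that a methyl group handed over inside so small a ring would meet nitrogen and oxygen at a pinched angle, and that it could not use the backside arrangement it would choose. The forecaster argued that two strong single bonds would have to be given up before the new bonding could repay them. It reasoned that the amino group on N1 and the imine nitrogen on C9 should help somewhat. A costly step was therefore expected.

The calculation gives a barrier in electronic energy at B3LYP-D3/TZVP in the gas phase (above the reactant as the data set optimised it on its own) that comes to 83.9 kcal/mol. On the height of the barrier: the blind forecast of 49.0 kcal/mol for the barrier in electronic energy at B3LYP-D3/TZVP in the gas phase (above the reactant as the data set optimised it on its own) came out 34.9 kcal/mol too low.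

Where does the methyl carbon stand at the saddle point? The forecaster pictured a flat, partly cationic methyl fragment about evenly shared between its two partners. It thought that the distance to nitrogen should be the slightly longer one, since nitrogen was mistakenly thought to be the poorer partner for such a fragment, though it is normally a better donor than oxygen to a cationic carbon.

The saddle point of the calculation shows 1.98 Å for C5-O4 and 2.36 Å for C5-N1 and 1.46 Å for C9-O4 at the transition state. On the forming bond: the forecast of 1.98 Å for C5-O4 came out exactly right, which counts as a hit. On the breaking bond to nitrogen: the forecast of 2.05 Å for C5-N1 came out 0.31 Å too short.

How far has each bond changed in that picture? A word on the quantities used: the charges are IAO charges and the bond orders are of Wiberg's kind, in the IAO basis, at B3LYP-D3(BJ)/def2-SVP on the data set's geometries. For the two bonds of the methyl carbon, C5-N1 has made 67% of its change in bond order at the transition state, and C5-O4 has made 38% of its change in bond order. Set side by side, C5-N1 is further along than C5-O4 at the transition state. For the bond from C9 to oxygen, C9-O4 has made 20% of its change in bond order at the transition state, and at the transition state, C9-O4 is less advanced than C5-N1. The bond orders themselves say it as well: the bond order of C9-O4 at the transition state, 0.81, is larger than that of C5-N1, 0.33. The fourth side of the ring appears as N1-C9 with a bond order of 1.38 at the transition state. Over the three bonds, on average the three forming and breaking bonds stand at 42% of their change in bond order, and this is a central transition state.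

How is charge spread over the ring? The calculation puts -0.23 e on C5 at the transition state and 0.35 e on C9. The two heteroatoms of the ring carry -0.29 e on N1 and -0.21 e on O4.

What does the step cost between its two sides? For the reactant against the two products the calculation gives a reaction energy in electronic energy at B3LYP-D3/TZVP in the gas phase (between the molecules of the two sides, each as the data set optimised it on its own) that comes to 30.7 kcal/mol. For the way back it gives a 53.2 kcal/mol reverse barrier in electronic energy at B3LYP-D3/TZVP in the gas phase (above the separate products, each as the data set optimised it on its own).

In short: a barrier of 83.9 kcal/mol in electronic energy at B3LYP-D3/TZVP in the gas phase (above the reactant as the data set optimised it on its own); a reaction energy of 30.7 kcal/mol in electronic energy at B3LYP-D3/TZVP in the gas phase (between the molecules of the two sides, each as the data set optimised it on its own).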